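In `C[C:1]#[N+:8][N-:7][CH:10]=[C:6](C)[CH3:2]>>C/[CH:1]=[N:8]/[N:7]=[CH:10]\[C:6](C)=[CH2:2]`, C1 carries a methyl group, and C6 carries a methyl group beside C2, the methyl carbon that holds H2. The step drawn here, read from left to right, is a [1,6] shift of hydrogen from a methyl group, cis to the dipole on the far carbon of the vinyl group, to the nitrile carbon of an N-vinyl nitrile imine, giving an azine. This shift is one of two rival steps of this nitrile imine, and this calculation does not show it to beat the other, ring closure to a 4H-pyrazole. The reactant `C[C:1]#[N+:8][N-:7][CH:10]=[C:6](C)[CH3:2]` is a nitrile imine: C1 is triply bonded to N8, which bears the formal positive charge, and N7 bears the formal negative charge. N7 is bonded to C10, a carbon with one hydrogen, and C10 is doubly bonded to C6. The product `[CH2:2]=[C:6](C)/[CH:10]=[N:7]\[N:8]=[CH:1]\C` is an azine with no formal charges, its two carbon-nitrogen double bonds flanking the nitrogen-nitrogen single bond. H2 passes from C2 to C1: H2-C1 is the new bond and H2-C2 is gone. In the product, C1 bears the former H2 and a methyl group, and N8-C1 is a double bond. C2-C6 rises to a double bond, and C2 is a methylene end. C6-C10 drops to a single bond. C10-N7 rises to a double bond. Electronic energies in the gas phase are used throughout; the geometries come from B3LYP-D3(BJ)/def2-SVP and stay the same at both levels; a reaction energy is the difference between the reactant and the product, each at its lowest located minimum. This step's reaction energy reads -17.2 kcal/mol at B3LYP-D3(BJ)/def2-SVP and -23.3 kcal/mol at ωB97M-V/def2-TZVP: the reaction energy shifts by -6.1 kcal/mol. For this class (99 counted steps), the same change of level shifts the reaction energy by -7.2 kcal/mol in the median, by -8.6 kcal/mol to -5.9 kcal/mol in eight of ten; this step, one of those counted, lies inside that span. With a further step of this class in hand, take 7.2 kcal/mol off its reaction energy at B3LYP-D3(BJ)/def2-SVP to estimate the one at ωB97M-V/def2-TZVP, with a margin of 1.4 kcal/mol (how far that span reaches from its median); what the margin covers is the shift's spread among the counted steps, not the error of either level. Applied to this step, the rule turns -17.2 kcal/mol into -24.4 kcal/mol (less 7.2 kcal/mol); at ωB97M-V/def2-TZVP the calculation gives -23.3 kcal/mol, 1.1 kcal/mol away, inside the margin; if the 7.2 kcal/mol is left out, the gap comes to 6.1 kcal/mol.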